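As drawn, the diene `[CH2:5]=[CH:1]/[CH:8]=[CH:3]\C` carries a methyl group on C3, while its other terminus, C5, is an unsubstituted methylene end. C3 is joined to C8, C8 to C1, and C1 to C5. The second molecule, `C/[CH:9]=[CH:4]/C=O`, has a methyl group on C9 and the aldehyde group on C4. In the product `C[C@@H:3]1[CH:8]=[CH:1][CH2:5][C@@H:9](C)[C@@H:4]1C=O` these six carbons make up a cyclohexene ring, with the aldehyde-bearing C4 placed between the two methyl-bearing carbons C3 and C9. With labels the step is `C/[CH:3]=[CH:8]\[CH:1]=[CH2:5].C/[CH:9]=[CH:4]/C=O>>C[C@@H:3]1[CH:8]=[CH:1][CH2:5][C@@H:9](C)[C@@H:4]1C=O`.

The drawn structures fix the bookkeeping. C5-C9 forms and C3-C4 forms. C1-C8 rises to a double bond. C5-C1 drops to a single bond, C8-C3 drops to a single bond, and C9-C4 drops to a single bond. At the saddle point the reacting atoms form a ring of six atoms; the arrangement is exo and the diene is s-cis. The saddle point and the minima on both sides of it were optimised at B3LYP-D3(BJ)/def2-SVP in the gas phase, and every other level discussed below is a single point on those geometries.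

Two questions are open. How high is the barrier for this cycloaddition, and how does the number depend on the level at which the energy is evaluated? A convention comes before the energies: what follows is electronic energy at B3LYP-D3(BJ)/def2-SVP in the gas phase wherever nothing else is named, with each barrier counted from the separated molecules.

For the geometry's own level and the five others, on the geometries optimised at B3LYP-D3(BJ)/def2-SVP, the saddle point's and those of the minima on both sides, the barrier in electronic energy above the separated molecules in the gas phase comes to 17.6 kcal/mol at B3LYP-D3(BJ)/def2-SVP, 22.1 kcal/mol at B3LYP-D3(BJ)/def2-TZVP, 24.2 kcal/mol at M06-2X/def2-TZVP, 15.8 kcal/mol at PBE0-D3(BJ)/def2-SVP, 25.5 kcal/mol at ωB97M-V/def2-TZVP and 21.3 kcal/mol at ωB97X-D/def2-SVP.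

The reaction energies are a separate matter. The optimisation level yields a -38.1 kcal/mol reaction energy in electronic energy between the separate, relaxed molecules of the two sides at B3LYP-D3(BJ)/def2-SVP in the gas phase. With the same functional name and the other basis set, the result is a -30.0 kcal/mol reaction energy in electronic energy between the separate, relaxed molecules of the two sides at B3LYP-D3(BJ)/def2-TZVP//B3LYP-D3(BJ)/def2-SVP in the gas phase. The next single point returns a -38.4 kcal/mol reaction energy in electronic energy between the separate, relaxed molecules of the two sides at M06-2X/def2-TZVP//B3LYP-D3(BJ)/def2-SVP in the gas phase. Then comes a -47.9 kcal/mol reaction energy in electronic energy between the separate, relaxed molecules of the two sides at PBE0-D3(BJ)/def2-SVP//B3LYP-D3(BJ)/def2-SVP in the gas phase. The two remaining levels deliver a -40.5 kcal/mol reaction energy in electronic energy between the separate, relaxed molecules of the two sides at ωB97M-V/def2-TZVP//B3LYP-D3(BJ)/def2-SVP in the gas phase and a -46.6 kcal/mol reaction energy in electronic energy between the separate, relaxed molecules of the two sides at ωB97X-D/def2-SVP//B3LYP-D3(BJ)/def2-SVP in the gas phase.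

What remains is the shift of the barrier against the geometry's own level, taken in the same order. To begin, in electronic energy in the gas phase, the change from B3LYP-D3(BJ)/def2-SVP to B3LYP-D3(BJ)/def2-TZVP//B3LYP-D3(BJ)/def2-SVP raises the barrier, counted from the separated molecules, by 4.5 kcal/mol. Next, in electronic energy in the gas phase, the change from B3LYP-D3(BJ)/def2-SVP to M06-2X/def2-TZVP//B3LYP-D3(BJ)/def2-SVP raises the barrier, counted from the separated molecules, by 6.6 kcal/mol. For the third level, in electronic energy in the gas phase, the change from B3LYP-D3(BJ)/def2-SVP to PBE0-D3(BJ)/def2-SVP//B3LYP-D3(BJ)/def2-SVP lowers the barrier, counted from the separated molecules, by 1.8 kcal/mol. For the fourth, in electronic energy in the gas phase, the change from B3LYP-D3(BJ)/def2-SVP to ωB97M-V/def2-TZVP//B3LYP-D3(BJ)/def2-SVP raises the barrier, counted from the separated molecules, by 7.9 kcal/mol. Finally, in electronic energy in the gas phase, the change from B3LYP-D3(BJ)/def2-SVP to ωB97X-D/def2-SVP//B3LYP-D3(BJ)/def2-SVP raises the barrier, counted from the separated molecules, by 3.7 kcal/mol.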